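Let us put the two molecules side by side on the board and read what is drawn. One partner is the imine `[H]/[N:6]=[CH:1]/C`: C1 carries a methyl group and the hydrogen H1, and it is doubly bonded to N6, which carries the hydrogen H6. The other partner is the ketone `C[C:2](=[O:9])C(N)O`: the carbonyl carbon C2 is doubly bonded to O9 and sits between a methyl group and a carbon that bears an amino group and a hydroxyl group. On the product side we have the nitrile `C[C:1]#[N:6]` and the alcohol `C[CH:2]([OH:9])C(N)O`. Two hydrogens must therefore cross from one molecule to the other. C1-H1 breaks and C2-H1 forms; N6-H6 breaks and O9-H6 forms. As drawn, C1-N6 rises to a triple bond and C2-O9 drops to a single bond. If we go round the reacting atoms, C1, H1, C2, O9, H6, N6, we count a ring of six atoms at the transition state.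

What would one say from the drawing alone? The forecaster reasoned that no intermediate is reasonable on such a cyclic route, so both hydrogens should cross within one saddle and in one stage. It thought that H6 on nitrogen is the more acidic hydrogen and that O9 should accept it readily. The forecaster argued that moving H1 means giving up one bond from carbon to hydrogen and making another at a carbonyl carbon flanked by two groups. O9-H6 was therefore expected to change before C2-H1. The forecaster judged that a transfer between neutral partners, with no metal to assist, should be costly. It reasoned that nitrile plus alcohol should lie close in energy to imine plus ketone, so the saddle would be central.

Now we walk along the path, and we need two conventions for that. On the energies, unless something else is named, an energy here is an electronic energy at B3LYP-D3(BJ)/def2-SVP in the gas phase, and a barrier is counted from the complex of the two partners. On the bonds, by bond order is meant the Wiberg bond order in the IAO basis, by charge the IAO charge.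

We begin at the reactant end and look at where the two hydrogens stand relative to their old and their new partners: at 2% of the stretch of the path in which the bonds change the electronic energy at B3LYP-D3(BJ)/def2-SVP in the gas phase is 6.4 kcal/mol above the complex of the two partners, with C2-H1 at 1.92 Å (bond order 0.05), O9-H6 at 1.88 Å (0.05), C1-H1 at 1.11 Å (0.88), N6-H6 at 1.03 Å (0.86).

Next we go to the top of the profile and look at the same four contacts again, each hydrogen now between two heavy atoms. There, at 54% of that stretch the energy is 28.9 kcal/mol, with C2-H1 at 1.33 Å (bond order 0.49), O9-H6 at 1.25 Å (0.39), C1-H1 at 1.38 Å (0.42), N6-H6 at 1.23 Å (0.50). The reader can set these lengths and bond orders against those of the point at the reactent end.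

Where on the path is this saddle? The transition state comes at 54% of the stretch of the path in which the bonds change. On its position, the blind forecast that the transition state would be central holds: judged by how far the bond changes have come, the transition state is central.

Which of the two new bonds moves first? C2-H1 reaches half of its change at 53% of the stretch of the path in which the bonds change, and O9-H6 reaches half of its change at 55% of that stretch. As to the sequence, the blind forecast that O9-H6 would change before C2-H1 along the path does not hold: along the path C2-H1 and O9-H6 change together. The two bonds that are given up can be asked about in the same way, and along the path C1-H1 and N6-H6 change together.

How many stages does the path have? The blind forecast that the path would run in one stage holds: the path has a single stage.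

What remains is the height. The path's own level yields a 28.9 kcal/mol barrier in electronic energy above the complex of the two partners at B3LYP-D3(BJ)/def2-SVP in the gas phase. On the same geometry the second functional returns a 34.5 kcal/mol barrier in electronic energy above the complex of the two partners at ωB97M-V/def2-TZVP//B3LYP-D3(BJ)/def2-SVP in the gas phase. Concerning the height at the level of the geometry, the blind forecast of 36.0 kcal/mol for the barrier in electronic energy above the complex of the two partners at B3LYP-D3(BJ)/def2-SVP in the gas phase was 7.1 kcal/mol too high.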